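`CC[C:2]#[N+:6][CH2-:4].C[C:3]#[C:1]C=O`

I start with what has to be made: C2-C3 and C4-C1, in `CC[C:2]#[N+:6][CH2-:4].C[C:3]#[C:1]C=O>>CC[C:2]1=[N:6][CH2:4][C:1](C=O)=[C:3]1C`. Two bonds form, and none breaks.

I take the left partner, `CC[C:2]#[N+:6][CH2-:4]`. N6 stands between C2 and C4. C2 carries the ethyl group. C4 is a methylene end with a formal negative charge, and N6 has a formal positive charge. Now the right partner, `C[C:3]#[C:1]C=O`. C3 carries the methyl group. C1 carries the aldehyde group. C3-C1 is a triple bond here.

I go to the product, `CC[C:2]1=[N:6][CH2:4][C:1](C=O)=[C:3]1C`. C3-C1 is a double bond there, and C2-N6 has also dropped from a triple to a double bond. C4-N6 is drawn as a single bond on both sides. N6 keeps C2 and C4 as its neighbours. C2 now has C3 as a neighbour, and C4 has C1. I count the ring in `CC[C:2]1=[N:6][CH2:4][C:1](C=O)=[C:3]1C`: five atoms. The ethyl group and the methyl group stand on neighbouring ring atoms, C2 and C3. The aldehyde group stands on C1, next to the methylene carbon C4.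

The step drawn here, read from left to right, is a 1,3-dipolar cycloaddition of a nitrile ylide to an alkyne.

C2 and C3 are one pair to watch, C4 and C1 the other. Now I need a scale. Unless something else is named, an energy here is an electronic energy at B3LYP-D3(BJ)/def2-SVP in the gas phase and a barrier is counted from the complex of the two partners. By bond order is meant the Wiberg bond order in the IAO basis, by charge the IAO charge.

Where does the transition state lie? The transition state is reached at 22% of the stretch of the path in which the bonds change. I read both new bonds at that spot. 22% into the stretch of the path in which the bonds change, the electronic energy at B3LYP-D3(BJ)/def2-SVP in the gas phase stands at 4.0 kcal/mol above the complex of the two partners; C2-C3 is 2.30 Å long (bond order 0.24), C4-C1 is 2.82 Å long (0.10).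

I write down the barrier next. The calculation gives a barrier of 4.0 kcal/mol at B3LYP-D3(BJ)/def2-SVP in the gas phase, in electronic energy, above the complex of the two partners. Beside it stands a barrier of 6.3 kcal/mol at ωB97M-V/def2-TZVP//B3LYP-D3(BJ)/def2-SVP in the gas phase, in electronic energy, above the complex of the two partners.

Is this transition state early or late? Early or late is judged here by the bond orders: on average the two forming bonds have come 15% of their way at the transition state (early under 40%, late over 60%), which makes it early; the place on the way, in per cent of the stretch, is a second measure.

Now I ask about timing. Do C2-C3 and C4-C1 change together or one after the other? Along the path C2-C3 changes before C4-C1. Where along the stretch does each reach its midpoint? C2-C3 is half changed at 41% of the stretch of the path in which the bonds change, and C4-C1 is half changed at 66% of that stretch. The path runs in one stage.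

I look at C2-C3 and C4-C1 once more. 75% into the stretch of the path in which the bonds change, the electronic energy at B3LYP-D3(BJ)/def2-SVP in the gas phase stands at 34.4 kcal/mol below the complex of the two partners; C2-C3 is 1.58 Å long (bond order 0.96), C4-C1 is 2.09 Å long (0.62).

From the point at 75% of that stretch the energy has 56.8 kcal/mol yet to fall to the minimum at the product end of the path. In the calculation the step has a reaction energy of -91.2 kcal/mol at B3LYP-D3(BJ)/def2-SVP in the gas phase, in electronic energy, between the minima at the two ends of the path.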